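`C[SiH:2](C)[C:7](c1ccccc1)=[O:4]`

Two methyl groups and a hydrogen sit on Si2, and a phenyl ring and O4 sit on C7, in the step drawn as `C[SiH:2](C)[C:7](c1ccccc1)=[O:4]>>C[SiH:2](C)[O:4][C:7]c1ccccc1`. The step drawn here, read from left to right, is a 1,2-shift of silicon from carbon to oxygen in an acylsilane. In the reactant, C7 is a carbonyl carbon with three neighbours: Si2, O4 and the ipso carbon of the phenyl ring. O4 has C7 as its one neighbour, and Si2 reaches O4 through C7. Around Si2 stand its two methyl carbons, its hydrogen and C7. The product, as drawn, is a carbene: C7 has two neighbours, O4 and the ipso carbon of the phenyl ring, and it bears no hydrogen. O4 links Si2 and C7 in this structure, and C7 is reached from Si2 through O4. Neither structure carries a formal charge. Si2 passes from C7 to O4: the Si2-C7 bond breaks and the new Si2-O4 bond forms. The C7-O4 bond drops to a single bond. A barrier is counted from the reactant at its lowest located minimum; the level is B3LYP-D3(BJ)/def2-SVP throughout, and the kind of energy is electronic; no structure was relaxed in a solvent model: each such model acts on the gas-phase geometries as they are. This step's barrier stands at 36.0 kcal/mol in the gas phase and at 37.1 kcal/mol in a conductor-like polarizable continuum model of acetonitrile: a change of +1.1 kcal/mol. Looking at all 105 counted steps of this class, the median of the shifts is +1.0 kcal/mol, and +0.2 kcal/mol to +1.7 kcal/mol is the span of eight in ten; this step, itself counted, lies within that span. Where a further step of this class comes in, the class's rule gives that step's barrier in the conductor-like model of acetonitrile as the one in the gas phase plus 1.0 kcal/mol; the margin that goes with the estimate is 0.8 kcal/mol, the span's greatest distance from the median; no error of a continuum model is in that margin, only the spread of the shift; the margin of this class is larger than half of its median shift (0.8 kcal/mol against 1.0 kcal/mol): in eight of ten counted steps the barrier shifts the same way, by +0.2 kcal/mol at one end and +1.7 kcal/mol at the other. With this step's own numbers the rule reads 36.0 kcal/mol plus 1.0 kcal/mol, or 37.0 kcal/mol; in the conductor-like model of acetonitrile the calculation finds 37.1 kcal/mol, a distance of 0.1 kcal/mol, inside the margin; the barrier in the gas phase, left as it is, lies 1.1 kcal/mol from the value computed in the conductor-like model of acetonitrile. With the geometries unchanged, a better level, ωB97M-V/def2-TZVP, gives this step a gas-phase barrier of 29.0 kcal/mol.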